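What stands on the reacting atoms as drawn, before anything is computed? The reaction of the 3-cyanophenyl member is `FC(F)(F)[C:4]([CH:2]=[CH2:8])=[CH2:9].N#Cc1cccc([CH:6]=[O:3])c1>>N#Cc1cccc([C@@H:6]2[CH2:9][C:4](C(F)(F)F)=[CH:2][CH2:8][O:3]2)c1`. The diene `FC(F)(F)[C:4]([CH:2]=[CH2:8])=[CH2:9]` bears the trifluoromethyl group on C4, next to C9. Two bonds form, C9-C6 and C8-O3, and they close a ring of six atoms. The aldehyde in this member is `N#Cc1cccc([CH:6]=[O:3])c1`, and the other member uses `Clc1ccccc1[CH:6]=[O:3]` in its place.

What exactly has been changed? The diene stays the same, and only the aryl ring on C6 varies. C6 is itself an atom at which a new bond forms. The chlorine stands on the ring carbon next to the one that bears C6. The cyano group stands one ring carbon beyond that position.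

What would one predict from these drawings alone? The forecaster reasoned that the cyano group would pull electron density from C6 by induction. It thought that this would make the carbonyl a stronger electrophile. The chlorine was thought to withdraw less strongly. The forecaster expected a further penalty from a chlorine placed right beside the reacting carbon, while the remote cyano group should pay no such price. It concluded that the 3-cyanophenyl member would have the lower barrier, and that the gap would be a real one.

Here the level is ωB97M-V/def2-TZVP//B3LYP-D3(BJ)/def2-SVP in the gas phase, energies are told in electronic energy and a barrier is measured from the separated molecules, save where something else is named. The blind forecast that the 3-cyanophenyl member would have the lower barrier does not hold: the barrier in electronic energy above the separated molecules at ωB97M-V/def2-TZVP//B3LYP-D3(BJ)/def2-SVP in the gas phase for the 3-cyanophenyl member, 23.3 kcal/mol, is higher than that for the 2-chlorophenyl member, 21.7 kcal/mol. On the size of the gap, the blind forecast of 1.5 kcal/mol for the gap by which the 3-cyanophenyl member would lie below the other, both barriers taken in electronic energy above the separated molecules at ωB97M-V/def2-TZVP//B3LYP-D3(BJ)/def2-SVP in the gas phase, came out 3.1 kcal/mol too large. Set side by side, the barrier in electronic energy above the separated molecules at ωB97M-V/def2-TZVP//B3LYP-D3(BJ)/def2-SVP in the gas phase of the 3-cyanophenyl member lies 1.6 kcal/mol above that of the 2-chlorophenyl member.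

What has to be known next is what each transition state looks like. Each member passes through an endo transition state in which the reacting atoms form a ring of six atoms. The bond orders are of Wiberg's kind, in the IAO basis and the charges are IAO charges, at B3LYP-D3(BJ)/def2-SVP. The bond to ask about is C9-C6, which closes on the carbon bearing the varied ring, and then C8-O3. How far has each of them come in each member? C8-O3 and C9-C6 are about equally far along at the transition state of the 3-cyanophenyl member. C8-O3 and C9-C6 are about equally far along at the transition state of the 2-chlorophenyl member.

Do the members part anywhere else at this point, in the charges on the reacting atoms or in how evenly the bonds change? The two members are about the same in the mean share of their change in bond order that the two forming bonds have made, the charge on C9, the charge on C8, the charge on C6, the charge on O3 and the synchronicity, all at the transition state. Where on the path does this point stand? The transition state is central in both members.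

And where does the step end, with `N#Cc1cccc([C@@H]2CC(C(F)(F)F)=CCO2)c1` on one side and `FC(F)(F)C1=CCO[C@H](c2ccccc2Cl)C1` on the other? The reaction energy in electronic energy between the separate, relaxed molecules of the two sides at ωB97M-V/def2-TZVP//B3LYP-D3(BJ)/def2-SVP in the gas phase for the 2-chlorophenyl member, -29.8 kcal/mol, is lower than that for the 3-cyanophenyl member, -27.8 kcal/mol.

One question remains: what do the same two transition states give at the level of the geometries?
The barrier in electronic energy above the separated molecules at B3LYP-D3(BJ)/def2-SVP in the gas phase for the 2-chlorophenyl member, 15.6 kcal/mol, is lower than that for the 3-cyanophenyl member, 17.2 kcal/mol.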